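Question: how does the transfer of a hydrogen and a methoxy group from `C=N[C:6](=[CH2:4])[O:7]C` to `[CH2:8]=[CH2:1]` run, how high is its barrier, and what does its transition state look like?

The forecaster thought at once of a double group transfer through a ring of reacting atoms. It reasoned that one molecule would hand over its vinylic hydrogen and its methoxy oxygen to the two carbons of the alkene. The forecaster argued that the migration of a heavy atom such as oxygen should cost a good deal, because the oxygen would have to be bonded to two carbons at once where overlap is poor. It thought that the imine nitrogen next to C6 might help somewhat, and that nothing on the alkene would assist. From this the forecaster concluded that the climb would be a hard one. On the geometry, the forecaster pictured the hydrogen as light and easily shared, so that the new bond to C8 would be stretched but already there. The oxygen was expected to stay away from C1 still, with a long forming bond. The forecaster reasoned that strong bonds would be traded for a weaker third carbon-carbon bond, so that the saddle point should lie toward the product side.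

Now the structures as drawn, and then the answer of the calculation. To fix the names, partner A is `C=N[C:6](=[CH2:4])[O:7]C`, which bears H4, C4, C6 and O7, and partner B is `[CH2:8]=[CH2:1]`, which bears C1 and C8. In the drawn reaction `[CH2:8]=[CH2:1].C=N[C:6]([O:7]C)=[CH2:4]>>C=N[C:6]#[CH:4].C[O:7][CH2:1][CH3:8]` two bonds form and two break. C8-H4 forms and C1-O7 forms, which gives the ether `[CH3:8][CH2:1][O:7]C`. H4-C4 breaks and O7-C6 breaks, which leaves `[CH:4]#[C:6]N=C`. C1-C8 drops to a single bond, and C4-C6 rises to a triple bond. The reacting atoms H4, C4, C6, O7, C1 and C8 close a ring of six atoms at the transition state.

The geometry comes next, starting with the hydrogen. On its way from C4, where the optimised structure has an H4-C4 distance of 1.09 Å at the reactant end of the path, the hydrogen reaches an H4-C4 distance of 1.59 Å at the transition state. Toward its new carbon the saddle point shows a C8-H4 distance of 1.26 Å, against a C8-H4 distance of 1.10 Å at the product end of the path. The blind forecast of 1.45 Å for C8-H4 at the transition state is 0.19 Å longer than the calculated value. The oxygen is the other migrating atom. Its old bond goes from an O7-C6 distance of 1.36 Å at the reactant end of the path to an O7-C6 distance of 1.51 Å at the transition state. Its new bond stands with a C1-O7 distance of 1.74 Å, on the way to a C1-O7 distance of 1.42 Å at the product end of the path. For this second length, the blind forecast of 2.05 Å for C1-O7 at the transition state is 0.31 Å longer than the calculated value.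

How far has each bond come in terms of electrons? As a convention, bond orders are Wiberg bond orders in the IAO basis and charges are IAO charges, at B3LYP-D3(BJ)/def2-SVP. For the two new bonds, the bond order of C8-H4 at the transition state, 0.58, and that of C1-O7, 0.56, are about the same. For the two old ones, the bond order of H4-C4 at the transition state, 0.33, is smaller than that of O7-C6, 0.76. Expressed as progress, H4-C4 has covered 66% of the way to its product bond order at the transition state, while O7-C6 has covered 27% of the way to its product bond order. As for the sequence, along the path C8-H4 changes before O7-C6, and along the path C1-O7 and C8-H4 change together. The computed path has a simple form: the path runs in one stage. Over the whole set, the four forming and breaking bonds have made 53% of their change in bond order on average at the transition state. On the place of the saddle point along the path, the blind forecast that the transition state would be late does not hold: the transition state is central.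

What does it cost to bring the two molecules into this shape? Here an energy is needed, and energies are given in electronic energy at M06-2X/def2-TZVP//B3LYP-D3(BJ)/def2-SVP in the gas phase, unless something else is named, and a barrier is counted from the complex of the two partners. The analysis of the saddle point finds that the electronic distortion energy of partner B at B3LYP-D3(BJ)/def2-SVP in the gas phase, 25.7 kcal/mol, is smaller than that of partner A, 72.1 kcal/mol. Set against this cost is an electronic interaction energy of -19.4 kcal/mol between the two distorted partners at the transition state at B3LYP-D3(BJ)/def2-SVP in the gas phase. The two ends of the path are separated by a reaction energy in electronic energy between the minima at the two ends of the path at M06-2X/def2-TZVP//B3LYP-D3(BJ)/def2-SVP in the gas phase that comes to 21.4 kcal/mol.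

That leaves the height of the climb itself. A second functional yields a barrier of 87.0 kcal/mol in electronic energy above the complex of the two partners at ωB97M-V/def2-TZVP//B3LYP-D3(BJ)/def2-SVP in the gas phase. The reference value is a barrier of 88.0 kcal/mol in electronic energy above the complex of the two partners at M06-2X/def2-TZVP//B3LYP-D3(BJ)/def2-SVP in the gas phase. The blind forecast of 52.0 kcal/mol for the barrier in electronic energy above the complex of the two partners at M06-2X/def2-TZVP//B3LYP-D3(BJ)/def2-SVP in the gas phase lies 36.0 kcal/mol under the calculated value.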